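`Cl[C:5]#[N+:2][O-:9].C[C:3](C)=[N:8]C(F)(F)F`

Five atoms make up the ring in which the bonds change: C5, N2, O9, C3 and N8. A sceptic reads them off the drawing: `Cl[C:5]#[N+:2][O-:9].C[C:3](C)=[N:8]C(F)(F)F>>C[C:3]1(C)[O:9][N:2]=[C:5](Cl)[N:8]1C(F)(F)F`.

As drawn, from left to right, this step is a 1,3-dipolar cycloaddition of a nitrile oxide to an imine.

Take the left-hand molecule atom by atom. In `[O-:9][N+:2]#[C:5]Cl`, C5 carries the chlorine and is joined by a triple bond to N2; N2 carries a formal positive charge and is bonded to O9, which carries a formal negative charge. In `C[C:3](C)=[N:8]C(F)(F)F`, C3 carries two methyl groups and is joined by a double bond to N8, and N8 carries the trifluoromethyl group. The right-hand side, `C[C:3]1(C)[O:9][N:2]=[C:5](Cl)[N:8]1C(F)(F)F`, shows the ring closed: C3 is bonded to O9, O9 to N2, N2 to C5, C5 to N8, and N8 to C3. The chlorine stays on C5, the two methyl groups on C3, the trifluoromethyl group on N8. Two bonds form, C5-N8 and O9-C3. As drawn, N8-C3 drops to a single bond and C5-N2 drops to a double bond.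

A drawing gives atoms and bonds and stops there. The calculation has to supply the rest, and its terms come with it. Energies are given in electronic energy at B3LYP-D3(BJ)/def2-SVP in the gas phase, unless something else is named, and a barrier is counted from the complex of the two partners. By bond order is meant the Wiberg bond order in the IAO basis, by charge the IAO charge.

The two bonds to watch are C5-N8 and O9-C3. Between the two ends of the path lies a saddle point, and a sceptic asks for its place. Where does the transition state lie? The transition state comes at 29% of the stretch of the path in which the bonds change.

That is a place on the path; the atoms are a separate matter. How far apart do C5 and N8 stand there, and O9 and C3? 29% into the stretch of the path in which the bonds change, the electronic energy at B3LYP-D3(BJ)/def2-SVP in the gas phase stands at 12.0 kcal/mol above the complex of the two partners; C5-N8 is 2.12 Å long (bond order 0.28), O9-C3 is 2.30 Å long (0.20).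

Those are two bonds taken one by one. How far have the forming bonds come at the transition state, taken as a pair? The two forming bonds have made 23% of their change in bond order at the transition state, on average: by that measure (under 40% early, over 60% late) it is early; where it lies on the way, in per cent of the stretch, is another measure.

The height of the saddle point deserves a check of its own. How high is the barrier? The calculation gives a barrier in electronic energy above the complex of the two partners at B3LYP-D3(BJ)/def2-SVP in the gas phase that comes to 12.0 kcal/mol. Beside it stands a barrier in electronic energy above the complex of the two partners at ωB97M-V/def2-TZVP//B3LYP-D3(BJ)/def2-SVP in the gas phase that comes to 14.5 kcal/mol.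

The path has a single stage.

Now return to N8 and O9. On the far side of the saddle point, how long are C5-N8 and O9-C3, and what bond orders do they carry? 98% into the stretch of the path in which the bonds change, the electronic energy at B3LYP-D3(BJ)/def2-SVP in the gas phase stands at 31.2 kcal/mol below the complex of the two partners; C5-N8 is 1.46 Å long (bond order 0.99), O9-C3 is 1.49 Å long (0.87). The point at 98% of that stretch is not the path's end: its energy stands 6.5 kcal/mol above the minimum at the product end of the path. The calculation finds a reaction energy of -37.7 kcal/mol in electronic energy between the minima at the two ends of the path at B3LYP-D3(BJ)/def2-SVP in the gas phase.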